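`C[C:3](=[O:6])[N:7](c1ccc(F)cc1)[SiH3:2]`

What does the group on the far side of the ring do to the barrier when silyl moves from nitrogen to oxygen in these five molecules?

Let us begin with the drawing. In every member N7 carries three groups: the silyl group, whose silicon is Si2, the aryl ring, and the carbonyl carbon C3. C3 in turn bears a methyl group and the oxygen O6. Here is the fluoro member as a labelled reaction: `C[C:3](=[O:6])[N:7](c1ccc(F)cc1)[SiH3:2]>>C/[C:3]([O:6][SiH3:2])=[N:7]\c1ccc(F)cc1`. Reading across the arrow, Si2-O6 forms and Si2-N7 breaks in the same step. N7-C3 rises to a double bond and C3-O6 drops to a single bond.

What differs is one group on the ring, and it sits on the ring carbon opposite the one bonded to N7. The reactants are `CC(=O)N([SiH3])c1ccc(F)cc1` with fluoro, `CC(=O)c1ccc(N([SiH3])C(C)=O)cc1` with acetyl, `CC(=O)N([SiH3])c1ccc(Cl)cc1` with chloro, `CC(=O)N([SiH3])c1ccc(C(F)(F)F)cc1` with trifluoromethyl and `COC(=O)c1ccc(N([SiH3])C(C)=O)cc1` with methoxycarbonyl. As drawn they fall into three kinds. The fluoro and chloro members have a halogen atom on the ring. The trifluoromethyl member has there a carbon bearing three fluorines. The acetyl and methoxycarbonyl members have a carbonyl carbon joined to the ring.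

Now to what one would expect from these structures alone. The forecaster reasoned that density would gather on N7 as the bond to silicon loosened. It reasoned that ring groups pulling density away would stabilize that charge and lower the barrier. The acetyl and methoxycarbonyl groups should give the lowest barriers because they would accept the nitrogen lone pair directly, and the acetyl group should sit below the methoxycarbonyl group. The trifluoromethyl group should come next because it would withdraw only inductively. The chloro group was expected to help less because it would also donate weakly. The fluoro group should give the highest barrier because its donation would nearly cancel its inductive pull.

The barriers come next. Unless something else is named, an energy here is an electronic energy at ωB97M-V/def2-TZVP on geometries from B3LYP-D3(BJ)/def2-SVP in the gas phase, and a barrier is counted from the reactant at its lowest located minimum. The blind forecast that the barriers would rise in the order the acetyl member, the methoxycarbonyl member, the trifluoromethyl member, the chloro member and the fluoro member stays open: the calculation does not settle it: in rising order of the barrier in electronic energy above the reactant at its lowest located minimum at ωB97M-V/def2-TZVP//B3LYP-D3(BJ)/def2-SVP in the gas phase: the acetyl member, 10.3 kcal/mol, and the methoxycarbonyl member, 10.3 kcal/mol, and the trifluoromethyl member, 10.3 kcal/mol, and the chloro member, 10.7 kcal/mol, and the fluoro member, 10.9 kcal/mol, about the same. Over the five, the calculation has a range of 0.6 kcal/mol between the lowest and the highest value of the barrier in electronic energy above the reactant at its lowest located minimum at ωB97M-V/def2-TZVP//B3LYP-D3(BJ)/def2-SVP in the gas phase in the series. Beside it stands a range of 0.9 kcal/mol between the lowest and the highest value of the barrier in electronic energy above the reactant at its lowest located minimum at B3LYP-D3(BJ)/def2-SVP in the gas phase in the series.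

Which other quantity can we look at from member to member? Take the reaction energy, the gap between the two sides of the arrow. The calculation assigns a reaction energy for the fluoro member of 1.6 kcal/mol in electronic energy between the separate, relaxed molecules of the two sides at ωB97M-V/def2-TZVP//B3LYP-D3(BJ)/def2-SVP in the gas phase. Next comes a reaction energy for the acetyl member of 0.5 kcal/mol in electronic energy between the separate, relaxed molecules of the two sides at ωB97M-V/def2-TZVP//B3LYP-D3(BJ)/def2-SVP in the gas phase. Then there is a reaction energy for the chloro member of 1.2 kcal/mol in electronic energy between the separate, relaxed molecules of the two sides at ωB97M-V/def2-TZVP//B3LYP-D3(BJ)/def2-SVP in the gas phase. After that stands a reaction energy for the trifluoromethyl member of 0.3 kcal/mol in electronic energy between the separate, relaxed molecules of the two sides at ωB97M-V/def2-TZVP//B3LYP-D3(BJ)/def2-SVP in the gas phase. The series closes its list with a reaction energy for the methoxycarbonyl member of 0.6 kcal/mol in electronic energy between the separate, relaxed molecules of the two sides at ωB97M-V/def2-TZVP//B3LYP-D3(BJ)/def2-SVP in the gas phase.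

How far have the bonds moved at the saddle point? Bond orders are Wiberg bond orders in the IAO basis and charges are IAO charges, at B3LYP-D3(BJ)/def2-SVP. The transition state is central in all five members. On average the two forming and breaking bonds stand at 52% of their change in bond order at the transition state of the fluoro member, and on average the two forming and breaking bonds stand at 52% of their change in bond order at the transition state of the acetyl member. How evenly the bonds change is a separate question, and the optimised structures have a synchronicity of 0.88 at the transition state of the fluoro member, a synchronicity of 0.88 at the transition state of the acetyl member and a synchronicity of 0.88 at the transition state of the trifluoromethyl member.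

Finally, the charges. Around the reacting atoms the calculation places Si2 with a charge of 0.78 e at the transition state of the fluoro member, N7 with a charge of -0.34 e and O6 with a charge of -0.52 e. Alongside stand Si2 with a charge of 0.78 e at the transition state of the acetyl member, N7 with a charge of -0.34 e and O6 with a charge of -0.51 e. At the oxygen, the remaining members show O6 with a charge of -0.51 e at the transition state of the chloro member, O6 with a charge of -0.51 e at the transition state of the trifluoromethyl member and O6 with a charge of -0.51 e at the transition state of the methoxycarbonyl member.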